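Both compounds as drawn are bridged ethers: `FC(F)(F)[C:6]1=[C:7](C(F)(F)F)[C@H:5]2[CH:8]=[CH:9][C@@H:3]1O2` for the hydrogen member and `Fc1cccc([C@@:5]23[CH:8]=[CH:9][C@@H:3](O2)[C:6](C(F)(F)F)=[C:7]3C(F)(F)F)c1` for the 3-fluorophenyl member. An oxygen links the bridgeheads C3 and C5. C3 is bonded to C6 and C9, and C5 is bonded to C7 and C8. C6 and C7 share a double bond and each carries a trifluoromethyl group, while C8 and C9 share the second double bond. The fragmentation is written as `FC(F)(F)[C:6]1=[C:7](C(F)(F)F)[C@@H:5]2O[C@H:3]1[CH:9]=[CH:8]2>>FC(F)(F)[C:6]#[C:7]C(F)(F)F.o1[cH:5][cH:8][cH:9][cH:3]1`. C5-C7 breaks and C3-C6 breaks. C5-C8 rises to a double bond, C9-C3 rises to a double bond, C6-C7 rises to a triple bond, and C8-C9 drops to a single bond. What remains is a five-membered oxygen ring and the alkyne that bears both trifluoromethyl groups. The one change lies on C5: a hydrogen in one member, a 3-fluorophenyl ring in the other. The varied group stands directly on an atom at one end of a breaking bond.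

From the structures one would expect C5 to take on the planar character of a ring carbon as C5-C7 stretched. The forecaster reasoned that an aryl ring on C5 would conjugate with this developing system. The forecaster judged that the meta fluorine would temper this only somewhat. The forecaster thought that breaking C5-C7 would also ease the contact of the aryl group with the trifluoromethyl group on C7. The forecaster expected the 3-fluorophenyl member to have the lower barrier, and it guessed a figure for the gap.

Energies are given in electronic energy at ωB97M-V/def2-TZVP//B3LYP-D3(BJ)/def2-SVP in the gas phase, unless something else is named, and a barrier is counted from the reactant at its lowest located minimum. On the direction of the change, the blind forecast that the 3-fluorophenyl member would have the lower barrier holds: the barrier in electronic energy above the reactant at its lowest located minimum at ωB97M-V/def2-TZVP//B3LYP-D3(BJ)/def2-SVP in the gas phase for the hydrogen member, 37.9 kcal/mol, is higher than that for the 3-fluorophenyl member, 35.7 kcal/mol. In the calculation, the barrier in electronic energy above the reactant at its lowest located minimum at ωB97M-V/def2-TZVP//B3LYP-D3(BJ)/def2-SVP in the gas phase of the 3-fluorophenyl member lies 2.2 kcal/mol below that of the hydrogen member. The blind forecast of 3.0 kcal/mol for the gap by which the 3-fluorophenyl member would lie below the other, both barriers taken in electronic energy above the reactant at its lowest located minimum at ωB97M-V/def2-TZVP//B3LYP-D3(BJ)/def2-SVP in the gas phase, came out 0.8 kcal/mol too large, which counts as a hit.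

At the transition state, the bond to ask about is C5-C7, which ends on the carbon carrying the varied group. C5-C7 at the transition state of the hydrogen member, 2.16 Å, is shorter than that bond at the transition state of the 3-fluorophenyl member, 2.35 Å. At the bridgehead across the oxygen, C3-C6 at the transition state of the 3-fluorophenyl member, 2.02 Å, is shorter than that bond at the transition state of the hydrogen member, 2.17 Å. Each member's two distances can also be read side by side. C5-C7 at the transition state of the hydrogen member, 2.16 Å, and C3-C6, 2.17 Å, are about the same, and C5-C7 at the transition state of the 3-fluorophenyl member, 2.35 Å, is longer than C3-C6, 2.02 Å.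

How far the bonds have changed is read from bond orders, and the bond orders are of Wiberg's kind, in the IAO basis, at B3LYP-D3(BJ)/def2-SVP. At the transition state of the hydrogen member, C3-C6 and C5-C7 are about equally far along. Taking both bonds, the mean share of their change in bond order that the two breaking bonds have made at the transition state of the hydrogen member, 62%, and that at the transition state of the 3-fluorophenyl member, 62%, are about the same. The evenness of the two changes is given by a synchronicity: the synchronicity at the transition state of the hydrogen member, 1.00, is larger than that at the transition state of the 3-fluorophenyl member, 0.87. On the position of the saddle point along the path, the transition state is late in both members. At the end of the step stand the separated products: the reaction energy in electronic energy between the separate, relaxed molecules of the two sides at ωB97M-V/def2-TZVP//B3LYP-D3(BJ)/def2-SVP in the gas phase for the hydrogen member, 25.8 kcal/mol, is higher than that for the 3-fluorophenyl member, 23.6 kcal/mol.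

Among the distances at the transition state, which one goes with the barrier in this pair?

In this pair the lower barrier in electronic energy above the reactant at its lowest located minimum at ωB97M-V/def2-TZVP//B3LYP-D3(BJ)/def2-SVP in the gas phase goes with the longer C5-C7 distance at the transition state.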